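`C/[CH:9]=[CH:1]\C.O=[C:7](O)[NH2:6]`

C1-C7 and C9-N6 have to be made and C7-N6 has to be broken in the step `C/[CH:9]=[CH:1]\C.O=[C:7](O)[NH2:6]>>C[CH:9]([CH:1](C)[C:7](=O)O)[NH2:6]`. The steps of one class all share one pattern of changing bonds between the same elements; in this step a carbon-carbon bond forms, a carbon-nitrogen bond forms, a carbon-nitrogen bond breaks and a carbon-carbon double bond becomes a single bond; the members are steps that start from two molecules, taken from a public data set and computed anew. In the steps of one class the same bonds change and the same ones share an atom; the members have at most 10 non-hydrogen atoms. The alkene is a butene whose double bond joins C9 and C1. Each of these two carbons bears one hydrogen and one methyl group, and the two methyl groups stand cis across the double bond as drawn. The partner is carbamic acid, whose central carbon C7 carries a doubly bonded oxygen, a hydroxyl group and the amino nitrogen N6, and N6 bears two hydrogens. The two molecules hold eight non-hydrogen atoms between them. C7-N6 is the one link between the amino group and the acid carbon in the partner, and it breaks as these two groups attach to different alkene carbons: C7 to C1 and N6 to C9. At the saddle point the reacting atoms C1, C7, N6 and C9 form a ring of four atoms. C1-C9 drops to a single bond. The product is an amino acid in which C1 now bears a carboxylic acid group and C9 an amino group, and each of these two carbons carries four different groups.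

Counted from the separated molecules: electronic energies, gas phase, geometries from B3LYP-D3(BJ)/def2-SVP throughout. From B3LYP/def2-SVP to B3LYP-D3(BJ)/def2-SVP this step's barrier goes from 61.0 kcal/mol to 54.4 kcal/mol: by -6.6 kcal/mol. The class's own record, 217 steps computed alike: a median move of -7.1 kcal/mol, eight of ten from -9.3 kcal/mol to -5.9 kcal/mol: this step lies inside that span. The rule to carry over to a next step of this class computed alike: barrier at B3LYP/def2-SVP plus the class's median gives the barrier at B3LYP-D3(BJ)/def2-SVP, within 2.2 kcal/mol for eight of ten or more of the steps counted. Taken as it is, this step's barrier at B3LYP/def2-SVP misses the one at B3LYP-D3(BJ)/def2-SVP by 6.6 kcal/mol; with the median added it reads 53.9 kcal/mol and misses by 0.5 kcal/mol: within the allowance. This step belongs to the 217 steps counted.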